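In the thiosulfinate `CC(C)(C)[S@:5](=[O:8])[S:2][CH2:3]c1cc(F)cc(F)c1`, S5 carries a tert-butyl group and a doubly bonded oxygen, O8, and is joined to S2 by a single bond. S2 is attached to C3, a carbon that bears the hydrogen H3, a second hydrogen and a phenyl ring with fluorine at both meta positions. The step as drawn is `CC(C)(C)[S@:5](=[O:8])[S:2][CH2:3]c1cc(F)cc(F)c1>>CC(C)(C)[S:5][OH:8].Fc1cc(F)cc([CH:3]=[S:2])c1`. The step drawn here, read from left to right, is a syn elimination of a thiosulfinate over five centres, giving a thiocarbonyl compound and a sulfenic acid.

On the right of the arrow, O8 carries the former H3 and is singly bonded to S5, which keeps the tert-butyl group. S2 is doubly bonded to C3, which keeps the fluorinated ring. Read off the drawing, H3-O8 forms, while H3-C3 and S2-S5 break. C3-S2 rises to a double bond and S5-O8 drops to a single bond. The bond between the two sulfur atoms is the one whose loss separates the two products. C3 and O8 are linked through S2 and S5, so the passage of H3 from carbon to oxygen closes a ring. The reacting atoms H3, C3, S2, S5 and O8 form a ring of five atoms at the transition state.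

For the path that the calculation traces between these structures, what follows is electronic energy at B3LYP-D3(BJ)/def2-SVP in the gas phase, with each barrier counted from the minimum at the reactant end of the path, wherever nothing else is named. For the bonds along it, charges are IAO charges and bond orders are Wiberg bond orders in the IAO basis.

The atoms to watch are H3, C3 and O8, along with S2 and S5: once 26% of the stretch of the path in which the bonds change lies behind, the electronic energy at B3LYP-D3(BJ)/def2-SVP in the gas phase has come to 7.7 kcal/mol above the minimum at the reactant end of the path; H3-O8 measures 1.64 Å (bond order 0.13), H3-C3 measures 1.13 Å (0.78), S2-S5 measures 2.47 Å (0.63).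

Where does the transition state lie? The transition state is reached at 46% of the stretch of the path in which the bonds change. How far have the bond changes come there? Judged by how far the bond changes have come at the transition state, 52% on average (under 40% early, over 60% late), the transition state is central; the per cent of the stretch says where it lies on the way, which is another measure.

For this transition state the calculation gives a 14.5 kcal/mol barrier above the minimum at the reactant end of the path, in electronic energy at B3LYP-D3(BJ)/def2-SVP in the gas phase. The same structure carries a 23.8 kcal/mol barrier above the minimum at the reactant end of the path, in electronic energy at ωB97M-V/def2-TZVP//B3LYP-D3(BJ)/def2-SVP in the gas phase. The path runs in one stage.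

Do H3-C3 and H3-O8 change together or one after the other? Along the path H3-C3 and H3-O8 change together. Which of the two has come further at the transition state? At the transition state, H3-C3 and H3-O8 are about equally far along. And where on the stretch does S2-S5 stand? S2-S5 is half changed at 48% of the stretch of the path in which the bonds change.

Turning again to H3, C3, O8, S2 and S5, once 100% of the stretch of the path in which the bonds change lies behind, the electronic energy at B3LYP-D3(BJ)/def2-SVP in the gas phase has come to 7.0 kcal/mol above the minimum at the reactant end of the path; H3-O8 measures 0.99 Å (bond order 0.79), H3-C3 measures 1.99 Å (0.07), S2-S5 measures 2.83 Å (0.19). For the step as a whole the calculation arrives at a reaction energy that comes to 5.9 kcal/mol between the minima at the two ends of the path, in electronic energy at B3LYP-D3(BJ)/def2-SVP in the gas phase. A basis as small as def2-SVP describes oxidised sulfur poorly. This step's reaction energy is better taken from ωB97M-V/def2-TZVP, which on the same geometries gives +15.9 kcal/mol.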